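`C[C@@H:1]([CH3:3])[Se@@:6](c1ccc([N+](=O)[O-])cc1)=[O:4]`

In this case the selenium atom Se6 carries three groups as drawn: the oxygen O4, joined to it by a double bond; a benzene ring with a nitro group para to selenium; and the isopropyl carbon C1. C1 bears a hydrogen, a methyl group and the carbon C3. C3 is a second methyl carbon, and H3 is one of its three hydrogens. The atoms C3, C1, Se6 and O4 therefore form a chain, with H3 on one end of it and the oxygen on the other.

The reaction as drawn is `C[C@@H:1]([CH3:3])[Se@@:6](c1ccc([N+](=O)[O-])cc1)=[O:4]>>C[CH:1]=[CH2:3].O=[N+]([O-])c1ccc([Se:6][OH:4])cc1`. As drawn, from left to right, this step is a selenoxide syn elimination.

One molecule goes in and two come out. H3-O4 forms, H3-C3 and C1-Se6 break, C3-C1 rises to a double bond, and Se6-O4 drops to a single bond. The ring with its nitro group appears unchanged on both sides of the arrow, as does the methyl group on C1. On the product side, selenium holds the ring and an oxygen that now carries H3, and C1 and C3 belong to an alkene.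

The drawing fixes which bonds change. It leaves open where along the path the energy peaks and how these changes are timed against each other. Those matters belong to the calculation, taken in turn as the path runs from the reactant end to the product end. Throughout, barriers are counted from the minimum at the reactant end of the path; unless something else is named they are given in electronic energy, in the gas phase, at B3LYP-D3(BJ)/def2-SVP. In addition, bond orders are Wiberg bond orders in the IAO basis.

The atoms to follow are H3, C3, O4, C1 and Se6. For these atoms, 24% into the stretch of the path in which the bonds change, the electronic energy at B3LYP-D3(BJ)/def2-SVP in the gas phase stands at 8.7 kcal/mol above the minimum at the reactant end of the path; H3-O4 is 1.85 Å long (bond order 0.08), H3-C3 is 1.12 Å long (0.86), C1-Se6 is 2.32 Å long (0.67).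

Where does the transition state lie? The transition state comes at 58% of the stretch of the path in which the bonds change. How far have the bonds come by that point? Judged by how far the bond changes have come at the transition state, 46% on average (under 40% early, over 60% late), the transition state is central; the per cent of the stretch says where it lies on the way, which is another measure.

The climb to this saddle point comes out as a barrier in electronic energy above the minimum at the reactant end of the path at B3LYP-D3(BJ)/def2-SVP in the gas phase that comes to 16.7 kcal/mol. Beside it stands a barrier in electronic energy above the minimum at the reactant end of the path at ωB97M-V/def2-TZVP//B3LYP-D3(BJ)/def2-SVP in the gas phase that comes to 25.1 kcal/mol.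

Do H3-C3 and H3-O4 change together or one after the other? Along the path H3-C3 and H3-O4 change together. For H3 on its way from C3 to O4, H3-O4 is half changed at 59% of the stretch of the path in which the bonds change, and H3-C3 is half changed at 59% of that stretch. H3-C3 and H3-O4 are about equally far along at the transition state.

Where is C1-Se6, the bond that ties the two product fragments to each other, half changed? C1-Se6 is half changed at 56% of the stretch of the path in which the bonds change. Along the path the bonds change in one stage.

Returning to H3, O4, C3, C1 and Se6 further along, 96% into the stretch of the path in which the bonds change, the electronic energy at B3LYP-D3(BJ)/def2-SVP in the gas phase stands at 0.9 kcal/mol above the minimum at the reactant end of the path; H3-O4 is 0.99 Å long (bond order 0.78), H3-C3 is 1.87 Å long (0.08), C1-Se6 is 2.82 Å long (0.08). At 96% of that stretch the path is not yet at its end: the energy there lies 6.9 kcal/mol above the minimum at the product end of the path. The step as a whole has a reaction energy in electronic energy between the minima at the two ends of the path at B3LYP-D3(BJ)/def2-SVP in the gas phase that comes to -6.0 kcal/mol.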